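The bonds to be made and broken can be read from `C[O:6][C:3]1(O)C[O:2][CH2:7]1>>C[O:6][CH2:7][C@:3]1(O)C[O:2]1`: C3-O2 and C7-O6 form, and C3-O6 and C7-O2 break. This step is classed by the bonds that change in it: two carbon-oxygen bonds form and two carbon-oxygen bonds break; the other members are steps that start from one molecule, taken from two public data sets and computed anew, that share this pattern. In the steps of one class the same bonds change and the same ones share an atom; the members have at most 9 non-hydrogen atoms.

What is the starting molecule? It is an oxetane, a saturated ring of four atoms: C3, an unlabelled methylene carbon, O2 and the methylene carbon C7. The ring oxygen O2 is bonded to C7 and to the unlabelled methylene carbon.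

What sits at the reacting atoms? C3 carries two oxygens outside the ring, those of a hydroxyl group and of the methoxy group, whose oxygen is O6. O6 bears a methyl group on its other side. C7 carries two hydrogens and is bonded to C3 and O2.

What is new in the product? It holds an oxirane, a ring of three atoms closed by the new bond C3-O2. C7 now lies outside the ring, and the new bond C7-O6 makes it the methylene group of a methoxymethyl arm on C3. C3 now bears that arm and the hydroxyl group, and it is a stereocentre as drawn.

What shape do the reacting atoms take? At the saddle point, C3, O2, C7 and O6 form a ring of four atoms.

The geometries come from B3LYP-D3(BJ)/def2-SVP; the barriers, electronic energies in the gas phase, count from the minimum at the reactant end of the path. From B3LYP/def2-SVP to B3LYP-D3(BJ)/def2-SVP this step's barrier goes from 79.5 kcal/mol to 79.4 kcal/mol: by -0.1 kcal/mol. In its class, 127 steps computed alike, the same change comes to -0.3 kcal/mol in the median and to between -0.6 kcal/mol and 0.0 kcal/mol in eight of ten: this step lies inside that span. The class's median move is small, -0.3 kcal/mol, so it is the allowance that counts; the barrier at B3LYP-D3(BJ)/def2-SVP of a next step computed alike is estimated by its barrier at B3LYP/def2-SVP with the class's median added, give or take 0.3 kcal/mol: of the steps counted, eight of ten or more bear that out. With nothing added this step's barriers at B3LYP/def2-SVP and at B3LYP-D3(BJ)/def2-SVP lie 0.1 kcal/mol apart; with the median added the sum reads 79.2 kcal/mol and misses by 0.2 kcal/mol: within the allowance; here the barrier at B3LYP/def2-SVP taken as it is lies nearer than the sum. The 127 steps counted include this step.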